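`COC(=O)c1ccc([C:5]2=[C:8](Cl)[C:6](=O)[C:7](=[O:4])[N:3]2C)cc1>>COC(=O)c1ccc(/[C:5]([C:8](Cl)=[C:6]=O)=[N:3]\C)cc1.[C-:7]#[O+:4]`

`C[N:3]1[C:7](=[O:4])[C:6](=O)[C:8](Cl)=[C:5]1c1c(F)c(F)c(F)c(F)c1F>>C/[N:3]=[C:5](\c1c(F)c(F)c(F)c(F)c1F)[C:8](Cl)=[C:6]=O.[C-:7]#[O+:4]`

The two reactions drawn here belong to one class: read from left to right, each is a loss of carbon monoxide from a pyrrole-2,3-dione to an imidoylketene.

The one change between the two structures is the group on C5. The 4-(methoxycarbonyl)phenyl member carries there a benzene ring with a methyl ester para to the point of attachment; the pentafluorophenyl member carries a benzene ring with five fluorine atoms and no hydrogen. The rest of the two reactants is the same. Each is built on a five-membered ring of one nitrogen and four carbons. N3 carries a methyl group and is bonded to C7, a carbonyl carbon with O4. C7 is bonded to C6, a second carbonyl carbon, and C6 to C8, which carries chlorine. C8 is double-bonded to C5, and C5 is bonded back to N3.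

In both members two bonds break, N3-C7 and C7-C6, and no new bond forms between atoms that were apart. C7 and O4 leave as carbon monoxide. In the same step C7-O4 rises to a triple bond, N3-C5 rises to a double bond, C6-C8 rises to a double bond and C8-C5 drops to a single bond. The changed group therefore sits on an atom outside both breaking bonds, next to N3, and both ring bonds of C5 change order. The other product is an open chain, the imidoylketene: C5 keeps its aryl group, N3 its methyl group and C8 its chlorine, and C8, C6 and the oxygen on C6 make up the ketene end.

Every barrier below is computed at B3LYP-D3(BJ)/def2-SVP in the gas phase; one set of geometries, from B3LYP-D3(BJ)/def2-SVP, serves both kinds of energy, and the harmonic frequencies come from there too; either member's barrier starts from the reactant at its lowest located minimum; no lower barrier is named where the two lie within 1.0 kcal/mol; for the free energies every molecule counts as an ideal gas at 1 atm and 298.15 K.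

For the 4-(methoxycarbonyl)phenyl member the barrier in electronic energy is 50.4 kcal/mol, for the pentafluorophenyl member it is 48.2 kcal/mol, a gap of 2.2 kcal/mol with the pentafluorophenyl member as the lower.

The barriers in free energy are 45.2 kcal/mol for the 4-(methoxycarbonyl)phenyl member and 43.1 kcal/mol for the pentafluorophenyl member; between the two lies a gap of 2.1 kcal/mol, the pentafluorophenyl member being the lower.

The 4-(methoxycarbonyl)phenyl member's barrier moves by -5.2 kcal/mol from electronic energy to free energy, the pentafluorophenyl member's by -5.1 kcal/mol: the gap (the pentafluorophenyl member's barrier less the 4-(methoxycarbonyl)phenyl member's) goes from -2.2 kcal/mol to -2.1 kcal/mol and so moves by 0.1 kcal/mol.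

Over 218 counted pairs, made of 155 reactions of this class, the median size of a barrier's move is 4.6 kcal/mol, that of a gap's move 0.3 kcal/mol; 0.7 kcal/mol or less is the move of eight gaps in ten; counted over the 152 pairs whose gap is called in electronic energy: the same order in free energy in 146, the other order in none, too close to call in 6; this pair is one of those counted.

If a further pair of this class is in question, the gap in electronic energy carries over to free energy as it is, within 0.7 kcal/mol in eight cases of ten; a single barrier is another matter: its median move, 4.6 kcal/mol, is at least twice the gap's, 0.3 kcal/mol; these numbers are on the change of the kind of energy alone, not on how true the harmonic treatment is.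

With 0.1 kcal/mol, the move of this pair's gap lies within the allowance of 0.7 kcal/mol; and the order stands: the lower barrier is the pentafluorophenyl member's in electronic energy and in free energy.

How often such an estimate holds was counted on some computed cases of the class; for further cases it may hold less often.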